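Study notes, thiosulfinate step. Start at the reactant end of the path, with `CC(C)[S@@:7](=[O:8])[S:2][CH2:4]c1ccco1`. S7 carries the isopropyl group, O8 on a double bond, and S2. S2 is bonded to C4, the methylene carbon that bears the furan ring, and H4 is one of the two hydrogens on C4. The furan ring has four carbons and one oxygen, and none of these atoms carries a label.

The whole step as drawn: `CC(C)[S@@:7](=[O:8])[S:2][CH2:4]c1ccco1>>CC(C)[S:7][OH:8].c1coc([CH:4]=[S:2])c1`. As drawn, from left to right, this step is a syn elimination of a thiosulfinate over five centres, giving a thiocarbonyl compound and a sulfenic acid. Reading the two sides against each other, H4 moves from C4 to O8, so H4-O8 forms, H4-C4 breaks and S2-S7 breaks. C4-S2 rises to a double bond and S7-O8 drops to a single bond. The right side holds two molecules, the sulfenic acid `CC(C)[S:7][OH:8]` and the thiocarbonyl compound `[S:2]=[CH:4]c1ccco1`. In the first, S7 keeps the isopropyl group and holds O8, with the former H4 on O8. In the second, C4 keeps its other hydrogen and the furan ring, and S2 is bonded to C4 alone. Going round the reacting atoms, H4, C4, S2, S7 and O8 make a ring of five atoms at the transition state.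

Conventions for these notes. What follows is electronic energy at B3LYP-D3(BJ)/def2-SVP in the gas phase, with each barrier counted from the minimum at the reactant end of the path, wherever nothing else is named. Also, by bond order is meant the Wiberg bond order in the IAO basis.

Watch H4 with its two partners C4 and O8, and the S2-S7 distance. In the calculation, at 24% of the stretch of the path in which the bonds change, the electronic energy at B3LYP-D3(BJ)/def2-SVP in the gas phase is 7.2 kcal/mol above the minimum at the reactant end of the path, with H4-O8 at 1.59 Å (bond order 0.15), H4-C4 at 1.14 Å (0.76), S2-S7 at 2.51 Å (0.59).

Where does the transition state lie? 41% of the stretch of the path in which the bonds change lies before the transition state. The three forming and breaking bonds have made 49% of their change in bond order at the transition state, on average: by that measure (under 40% early, over 60% late) it is central; where it lies on the way, in per cent of the stretch, is another measure.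

How high is it? The climb comes out as a 12.3 kcal/mol barrier at B3LYP-D3(BJ)/def2-SVP in the gas phase, in electronic energy, above the minimum at the reactant end of the path. Beside that stands a 23.8 kcal/mol barrier at ωB97M-V/def2-TZVP//B3LYP-D3(BJ)/def2-SVP in the gas phase, in electronic energy, above the minimum at the reactant end of the path.

Now H4 itself: do H4-C4 and H4-O8 change together, or one after the other? Along the path H4-C4 and H4-O8 change together. And at the transition state, which of the two has come further? H4-C4 and H4-O8 are about equally far along at the transition state. What about S2-S7 along the stretch? S2-S7 is half changed at 43% of the stretch of the path in which the bonds change. The path has a single stage.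

Same three bonds again: H4-O8, H4-C4 and S2-S7. Then, on the computed path, at 97% of the stretch of the path in which the bonds change, the electronic energy at B3LYP-D3(BJ)/def2-SVP in the gas phase is 2.2 kcal/mol above the minimum at the reactant end of the path, with H4-O8 at 0.99 Å (bond order 0.80), H4-C4 at 1.98 Å (0.06), S2-S7 at 2.88 Å (0.15). The calculation gives a reaction energy of 0.9 kcal/mol at B3LYP-D3(BJ)/def2-SVP in the gas phase, in electronic energy, between the minima at the two ends of the path. A basis as small as def2-SVP describes oxidised sulfur poorly. B3LYP-D3(BJ)/def2-SVP puts this step's reaction energy too low: on the same geometries ωB97M-V/def2-TZVP gives +12.4 kcal/mol.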